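`N#CC[C:3]#[N+:1][S-:5].FC(F)(F)/[N:2]=[CH:9]/c1ccccc1>>N#CC[C:3]1=[N:1][S:5][C@H:9](c2ccccc2)[N:2]1C(F)(F)F`

`C[C:3]#[N+:1][S-:5].FC(F)(F)/[N:2]=[CH:9]/c1ccccc1>>C[C:3]1=[N:1][S:5][C@@H:9](c2ccccc2)[N:2]1C(F)(F)F`

The pair shown is made of two reactions of a single class: from left to right as drawn, a 1,3-dipolar cycloaddition of a nitrile sulfide to an imine each time.

Both the cyanomethyl member and the methyl member have the same imine on the left-hand side: N2 bears the trifluoromethyl group, C9 bears a phenyl group and a hydrogen, and N2 and C9 are joined by a double bond. The other molecule on the left-hand side of each member is a nitrile sulfide, an open chain of C3, N1 and S5 with a triple bond between C3 and N1, a formal positive charge on N1 and a formal negative charge on S5. The right-hand side of each member is one molecule with a five-membered ring. Its ring atoms run from C3 through N1, S5 and C9 to N2, which is bonded back to C3. The new bonds on the right-hand side are C3-N2 and S5-C9. Gone are one of the three bonds between C3 and N1, which are a double bond in the ring, and one of the two bonds between N2 and C9, which are a single bond in the ring. The formal charges on N1 and S5 are gone as well. The one group that is changed stands on C3: a cyanomethyl group in the cyanomethyl member, a methyl group in the methyl member. On both sides of each reaction this group sits directly on C3, an atom whose bonds change, at the chain end on the left-hand side and on the ring on the right-hand side. The cyano group of the cyanomethyl member sits one carbon further off, on the methylene carbon next to C3.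

One definition serves both members: right-hand side less left-hand side, taken between the separate, relaxed molecules of the two sides; the four numbers rest on the structures optimised in the gas phase; the reaction energies compared are electronic ones, from the single level B3LYP-D3(BJ)/def2-SVP; reaction energies are ranked with their signs, the more negative being the lower, and not ranked at 1.0 kcal/mol or less apart. In the gas phase the cyanomethyl member shows a reaction energy of -41.1 kcal/mol, the methyl member one of -35.8 kcal/mol; the two differ by 5.3 kcal/mol, with the cyanomethyl member the lower. In a conductor-like polarizable continuum model of toluene, -38.5 kcal/mol is computed as the reaction energy of the cyanomethyl member, -33.0 kcal/mol as that of the methyl member; the difference comes to 5.5 kcal/mol, and the lower value belongs to the cyanomethyl member. The methyl member's reaction energy less the cyanomethyl member's equals the energy of an exchange on paper, in which the methyl member's reaction runs forwards and the cyanomethyl member's backwards. Between the gas phase and the conductor-like model of toluene the shifts in reaction energy are +2.6 kcal/mol for the cyanomethyl member, +2.8 kcal/mol for the methyl member; with its sign, the difference is +5.3 kcal/mol before and +5.5 kcal/mol after the change, 0.2 kcal/mol apart. From 56 reactions of this class 67 pairs were formed and counted: by size, reaction energies shift by 1.3 kcal/mol in the median and differences change by 0.9 kcal/mol; eight in ten differences change by no more than 1.2 kcal/mol; of 51 pairs with a lower member in the gas phase, that member is still the lower in the conductor-like model of toluene in 50, the other one in none, and the call is too close in 1; this pair was itself counted. Looking ahead to the next pair of this class, estimate the difference in the conductor-like model of toluene by the one in the gas phase; eight times out of ten the two lie within 1.2 kcal/mol; of the 51 ranked pairs the ranking survives in 50; the 0.9 kcal/mol of a difference compares with 1.3 kcal/mol for a reaction energy on its own: larger, though not double; the 1.2 kcal/mol reflects how the differences scatter, not how accurate the continuum model is. The rule, applied to this pair, misses by 0.2 kcal/mol, within the 1.2 kcal/mol allowed; in the gas phase as in the conductor-like model of toluene, the lower reaction energy belongs to the cyanomethyl member.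

How often such an estimate holds was counted on some computed cases of the class; for further cases it may hold less often.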